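`O=C(N[c:2]1cccc(Cl)[c:1]1[N:8]1[CH2:4][CH2:7][N:6](C(=O)C(F)(F)F)[CH2:3][CH2:5]1)c1ccc(Br)o1`

Start at the far end of this drawing, at the furan ring with its bromine. Behind both geometries and energies stands OrbMol v2, a neural network potential. The furan's carbonyl group forms an amide, and the amide nitrogen sits on C2 of a benzene ring. Its neighbour C1 carries N8, and the ring carbon on the other side of C1 bears chlorine, placing groups on both flanks of the C1-N8 bond. N8 belongs to the piperazine, whose atoms run C4-C7-N6-C3-C5 and back to N8. Across the ring from N8, N6 carries the trifluoroacetyl group. What happens here is a piperazine ring moving out of its chair. The aryl group on N8 and the acyl group on N6 ride along at opposite ends of the moving ring. What shape does the ring reach, how far does it pucker, how does the benzene ring sit about C1-N8, and what does the trip cost? Now follow the ring from start to finish. A chair stands at the start and a twist-boat at the end. The total pucker of the ring moves from 0.57 Å through 0.60 Å at the top of the barrier to 0.73 Å. At the top of the barrier the twist about C1-N8 (zero when flat) comes to about 80°. Gas-phase electronic energy is meant, measured from the starting minimum. The motion takes a climb of 5.3 kcal/mol to the saddle point. The barrier rests on a single initial conformer. The second minimum sits 2.6 kcal/mol above the first. The potential was fitted to ωB97M-V with def2-TZVPD. The twist-boat has a return barrier of 2.7 kcal/mol. Other ways out of this chair, and the other chair, were not computed.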